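Start with the molecule, `CO[C@@H:1]1[CH:8]=[C:7](c2ccncc2)[C:9]1=O`, and read it atom by atom. What do you see? Its ring has four atoms, and one ring carbon carries a carbonyl oxygen. Now the labels. C9 is that carbonyl carbon. On one side of it stands C1, which holds a methoxy group and a hydrogen. On the other side stands C7, which holds the pyridine ring and is joined by a double bond to C8. C8 holds one hydrogen and is bonded to C1.

Which bond goes? Here is the step as drawn for one path: `CO[C@@H:1]1[CH:8]=[C:7](c2ccncc2)[C:9]1=O>>CO/[CH:1]=[CH:8]/[C:7](c1ccncc1)=[C:9]=O`. C9-C1 breaks, and the ring opens. What happens to the other ring bonds? C7-C8 drops to a single bond. C8-C1 rises to a double bond. C9-C7 rises to a double bond as well, and C9 ends as the central carbon of a ketene, with its oxygen still in place.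

Where, then, is the fork? Here is the other path: `CO[C@H:1]1[CH:8]=[C:7](c2ccncc2)[C:9]1=O>>CO/[CH:1]=[CH:8]\[C:7](c1ccncc1)=[C:9]=O`. The reactants drawn for the two paths are mirror images, but either enantiomer can take either path. Both paths break C9-C1, and they go by the name of the alkene that comes out of the opening. On the E-alkene path the product is `CO/[CH:1]=[CH:8]/[C:7](=[C:9]=O)c1ccncc1`, with the methoxy group and C7 on opposite sides of the new double bond between C1 and C8. On the Z-alkene path the product is `CO/[CH:1]=[CH:8]\[C:7](=[C:9]=O)c1ccncc1`, with the methoxy group and C7 on one side of that bond.

That leaves you three questions for the calculation. How far has C9-C1 gone at each transition state? What barrier does each path have? And what sets the two transition states apart?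

Begin with the breaking bond. Bond orders are Wiberg bond orders in the IAO basis, at B3LYP-D3(BJ)/def2-SVP. Follow the E-alkene path to its transition state. The optimised structure there has a C9-C1 distance of 2.06 Å at the E-alkene transition state, and C9-C1 has made 55% of its change in bond order. Now do the same on the Z-alkene path. The calculation finds a C9-C1 distance of 2.09 Å at the Z-alkene transition state, and C9-C1 has made 55% of its change in bond order.

Next come the energies, and you need their convention in hand. Unless the sentence names something else, read every energy as electronic energy at ωB97M-V/def2-TZVP on geometries from B3LYP-D3(BJ)/def2-SVP in the gas phase and every barrier as measured from the reactant at its lowest located minimum. What barrier does each path have? From the E-alkene path to the Z-alkene path the barrier in electronic energy above the reactant at its lowest located minimum at ωB97M-V/def2-TZVP//B3LYP-D3(BJ)/def2-SVP in the gas phase goes up by 11.5 kcal/mol, from 25.0 kcal/mol to 36.5 kcal/mol. Which path comes out ahead, then? The E-alkene path is favoured over the Z-alkene path, of the paths computed.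

Now look at the two paths side by side, one question at a time. What do the two ends of each path show, reactant against product? The reaction energy in electronic energy between the reactant and the product, each at its lowest located minimum at ωB97M-V/def2-TZVP//B3LYP-D3(BJ)/def2-SVP in the gas phase on the E-alkene path, -3.3 kcal/mol, and that on the Z-alkene path, -3.1 kcal/mol, are about the same. How do the two transition states compare in the breaking of C9-C1? The share of its change in bond order that C9-C1 has made at the E-alkene transition state, 55%, and that at the Z-alkene transition state, 55%, are about the same. And where along its path does each transition state stand? The transition state is central in both paths.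

Finally, how far does the gap hang on the method? The barrier in electronic energy above the reactant at its lowest located minimum at B3LYP-D3(BJ)/def2-SVP in the gas phase on the Z-alkene path, 31.6 kcal/mol, is higher than that on the E-alkene path, 20.9 kcal/mol.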